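Take a look at this step with me: `CN1[CH2:7][C:3](C(F)F)=[C:8](C)[CH2:5]1>>Cn1[cH:7][c:3](C(F)F)[c:8](C)[cH:5]1.[H][H]`. The forecaster reasoned straight away that H7 and H5 would leave together as one molecule in a single concerted event. It pictured C7 and C5 both ending up as members of an aromatic ring. As drawn, from left to right, this step is a loss of dihydrogen from a five-membered ring (a 1,4-elimination across the ring).

Now read the drawing yourself. The ring holds five atoms: the nitrogen, C7, C3, C8 and C5. C3 and C8 share the double bond, C3 carries the difluoromethyl group and C8 carries a methyl group. H7 is bonded to C7 and H5 to C5, and these two carbons are the neighbours of the nitrogen. As drawn, H7-C7 breaks, C5-H5 breaks and H7-H5 forms.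

What would all this cost? The forecaster argued that two strong carbon-hydrogen bonds would have to stretch before the new bond and the aromatic ring paid anything back. It reasoned that the gain from the ring should ease the climb somewhat. It also expected a five-membered ring to gain less than a benzene ring would. The difluoromethyl group should add a little to the barrier, and the methyl groups should stay spectators. The forecaster concluded with one figure for the barrier from these effects.

And the geometry at the top? The forecaster expected both carbon-hydrogen bonds to be clearly stretched and still far from broken. It guessed that H7 and H5 would already have closed in, to a distance still longer than in free dihydrogen. The forecaster reasoned that breaking and making should be comparably advanced, so it expected a transition state in the middle of the path.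

Now you can turn to the calculation, and two conventions come with it. Barriers are counted from the reactant at its lowest located minimum; unless something else is named they are given in electronic energy, in the gas phase, at PBE0-D3(BJ)/def2-TZVP//B3LYP-D3(BJ)/def2-SVP. By bond order is meant the Wiberg bond order in the IAO basis, by charge the IAO charge, at B3LYP-D3(BJ)/def2-SVP.

How high is the climb? The calculation gives a barrier in electronic energy above the reactant at its lowest located minimum at PBE0-D3(BJ)/def2-TZVP//B3LYP-D3(BJ)/def2-SVP in the gas phase that comes to 46.2 kcal/mol. The blind forecast of 45.0 kcal/mol for the barrier in electronic energy above the reactant at its lowest located minimum at PBE0-D3(BJ)/def2-TZVP//B3LYP-D3(BJ)/def2-SVP in the gas phase lies 1.2 kcal/mol under the calculated value and counts as a hit. For the step as a whole, you have a reaction energy in electronic energy between the separate, relaxed molecules of the two sides at PBE0-D3(BJ)/def2-TZVP//B3LYP-D3(BJ)/def2-SVP in the gas phase that comes to 8.0 kcal/mol.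

Next, the new bond. Here you meet an H7-H5 distance of 0.76 Å at the product end of the path and an H7-H5 distance of 1.11 Å at the transition state. The forecast of 1.02 Å for H7-H5 is 0.09 Å shorter than the calculated value and counts as a hit.

Now take the bond on C7, with an H7-C7 distance of 1.12 Å at the reactant end of the path and an H7-C7 distance of 1.49 Å at the transition state. The forecast of 1.50 Å for H7-C7 is 0.01 Å longer than the calculated value and counts as a hit.

The bond on C5 comes with a C5-H5 distance of 1.12 Å at the reactant end of the path and a C5-H5 distance of 1.52 Å at the transition state. H7-C7 at the transition state, 1.49 Å, and C5-H5, 1.52 Å, are about the same.

What do the two hydrogens carry? For H7 the calculation has 0.10 e on H7 at the reactant end of the path and -0.02 e on H7 at the transition state. For H5 you read 0.09 e on H5 at the reactant end of the path and -0.02 e on H5 at the transition state.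

And the ring itself? Its carbons show C7-C3 with a bond order of 1.17, C8-C5 with a bond order of 1.19 and C3-C8 with a bond order of 1.58.

How far have the three bonds that are drawn as changing come? You meet H7-H5 with a bond order of 0.40, H7-C7 with a bond order of 0.48 and C5-H5 with a bond order of 0.47. H7-H5 has covered 40% of the way to its product bond order. H7-C7 has covered 48% of the way to its product bond order, and C5-H5 has covered 49% of the way to its product bond order. At the transition state, C5-H5 and H7-C7 are about equally far along. On average the three forming and breaking bonds stand at 46% of their change in bond order at the transition state. The blind forecast that the transition state would be central holds: this is a central transition state.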